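`[H]/N=C/[NH:9]/[CH:4]=[C:7](\C)C=C`

The bonds change in a ring of three reacting atoms at the saddle point: N9, C4 and C7. The step is `[H]/N=C/[NH:9]/[CH:4]=[C:7](\C)C=C>>[H]/N=C/[N@H+:9]1[CH-:4][C@@:7]1(C)C=C`. In the reactant `[H]/N=C/[NH:9]/[CH:4]=[C:7](\C)C=C`, N9 carries one hydrogen and is bonded to C4, and C4 is drawn with a double bond to C7. C7 also holds a methyl group and a vinyl group. N9 and C7 are joined only through C4.

In the product `[H]/N=C/[N@H+:9]1[CH-:4][C@@:7]1(C)C=C`, N9-C7 forms, so N9, C4 and C7 are now all bonded to one another. C7-C4 drops to a single bond. As drawn, N9 keeps its hydrogen, has four bonds and bears a positive formal charge, while C4 keeps its hydrogen and bears a negative one. The imine arm on N9, the methyl group and the vinyl group look the same on both sides of the arrow.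

The saddle point and the minima on either side of it were optimised at B3LYP-D3(BJ)/def2-SVP in the gas phase. Every other level named below is a single point on those same structures. For somebody who wants to quote a barrier for this ring closure, two questions stay open. How much does the number depend on the level that is asked? And how high is the climb at each of them?

One convention is needed beforehand: what follows is electronic energy at B3LYP-D3(BJ)/def2-SVP in the gas phase wherever nothing else is named, with each barrier counted from the minimum at the reactant end of the path.

The shifts come before the barriers, starting with the level nearest in name to the geometry's own. Set against B3LYP-D3(BJ)/def2-SVP, B3LYP/def2-SVP//B3LYP-D3(BJ)/def2-SVP moves the barrier, counted from the minimum at the reactant end of the path, by 1.0 kcal/mol, which counts as about the same, both in electronic energy in the gas phase. Next is a level with another name and another basis set. Set against B3LYP-D3(BJ)/def2-SVP, M06-2X/def2-TZVP//B3LYP-D3(BJ)/def2-SVP lowers the barrier, counted from the minimum at the reactant end of the path, by 2.6 kcal/mol, both in electronic energy in the gas phase. The last level on these structures completes the set. Set against B3LYP-D3(BJ)/def2-SVP, ωB97M-V/def2-TZVP//B3LYP-D3(BJ)/def2-SVP lowers the barrier, counted from the minimum at the reactant end of the path, by 4.5 kcal/mol, both in electronic energy in the gas phase.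

Now the barriers themselves, in the same order of levels: the barrier in electronic energy above the minimum at the reactant end of the path in the gas phase, always with the saddle point and the minima on both sides as optimised at B3LYP-D3(BJ)/def2-SVP, comes to 82.9 kcal/mol at B3LYP-D3(BJ)/def2-SVP, 83.9 kcal/mol at B3LYP/def2-SVP, 80.3 kcal/mol at M06-2X/def2-TZVP and 78.4 kcal/mol at ωB97M-V/def2-TZVP.

What does the product cost relative to the reactant? At the geometry's own level the calculation finds a reaction energy in electronic energy between the minima at the two ends of the path at B3LYP-D3(BJ)/def2-SVP in the gas phase that comes to 77.0 kcal/mol. The single point nearest in name yields a reaction energy in electronic energy between the minima at the two ends of the path at B3LYP/def2-SVP//B3LYP-D3(BJ)/def2-SVP in the gas phase that comes to 77.9 kcal/mol. Then comes a reaction energy in electronic energy between the minima at the two ends of the path at M06-2X/def2-TZVP//B3LYP-D3(BJ)/def2-SVP in the gas phase that comes to 71.2 kcal/mol. The last single point has a reaction energy in electronic energy between the minima at the two ends of the path at ωB97M-V/def2-TZVP//B3LYP-D3(BJ)/def2-SVP in the gas phase that comes to 70.4 kcal/mol.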